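`F[C@@H:5]([CH:4]=[CH2:8])[CH2:7][C:6](c1ccccc1)=[CH2:9]`

Notes on this one, starting with the groups. C5 carries the fluorine and sits next to the vinyl group, C4 and C8. C7 is the methylene that links C5 to C6. C6 carries the phenyl ring and the terminal methylene C9.

The step as drawn: `F[C@@H:5]([CH:4]=[CH2:8])[CH2:7][C:6](c1ccccc1)=[CH2:9]>>F/[CH:5]=[CH:4]\[CH2:8][CH2:9][C:6](c1ccccc1)=[CH2:7]`.

Going through it bond by bond, C8-C9 forms between the two alkene ends and C5-C7 breaks. C4-C5 rises to a double bond, and C7-C6 rises to a double bond. C8-C4 drops to a single bond, and C6-C9 drops to a single bond. At the transition state the reacting atoms form a ring of six atoms, in a chair.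

The step drawn here, read from left to right, is a Cope rearrangement.

The forecaster reasoned that C6 would carry radical-like character at the transition state. It reasoned that the phenyl ring should delocalize that character and bring the barrier down. The forecaster thought that the fluorine should slightly weaken the breaking C5-C7 bond and give a further lowering. The forecaster concluded that the barrier should sit clearly below that of unsubstituted hexadiene.

For the reaction energy, the forecaster mistakenly expected a gain from conjugation between the phenyl ring and the new double bond at C6, though the ring is already conjugated with the C6-C9 double bond in the reactant. A monosubstituted terminal alkene would also become a disubstituted one. Against that, the fluorine would move onto an alkene carbon, and the cis geometry in the product would bring a small penalty, though this last premise is probably mistaken, as simple fluoroalkenes tend to be at least as stable cis as trans. The forecaster concluded that the step should run moderately downhill, with the supposed gain in conjugation as the main term.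

Time for energies. For everything below, unless something else is named, barriers are counted from the reactant at its lowest located minimum and given in electronic energy, in the gas phase, at ωB97M-V/def2-TZVP//B3LYP-D3(BJ)/def2-SVP.

The calculation finds a barrier that comes to 38.4 kcal/mol above the reactant at its lowest located minimum, in electronic energy at ωB97M-V/def2-TZVP//B3LYP-D3(BJ)/def2-SVP in the gas phase. The blind forecast of 28.0 kcal/mol for the barrier in electronic energy above the reactant at its lowest located minimum at ωB97M-V/def2-TZVP//B3LYP-D3(BJ)/def2-SVP in the gas phase was 10.4 kcal/mol too low.

Now the kinds of energy, starting from that bare electronic value. Zero-point energy is the vibrational energy a molecule keeps even in its lowest vibrational state. Including it gives a barrier that comes to 38.2 kcal/mol above the reactant at its lowest located minimum, in electronic energy with zero-point energy at ωB97M-V/def2-TZVP//B3LYP-D3(BJ)/def2-SVP in the gas phase. Enthalpy comes next, with a barrier that comes to 37.3 kcal/mol above the reactant at its lowest located minimum, in enthalpy at ωB97M-V/def2-TZVP//B3LYP-D3(BJ)/def2-SVP in the gas phase. Harmonic free energy shows a barrier that comes to 40.1 kcal/mol above the reactant at its lowest located minimum, in free energy (harmonic, 1 atm) at ωB97M-V/def2-TZVP//B3LYP-D3(BJ)/def2-SVP in the gas phase. With the low-mode treatment, free energy shows a barrier that comes to 39.3 kcal/mol above the reactant at its lowest located minimum, in free energy (low modes after Grimme, 1 atm) at ωB97M-V/def2-TZVP//B3LYP-D3(BJ)/def2-SVP in the gas phase. Switching the standard state, harmonic free energy has a barrier that comes to 40.1 kcal/mol above the reactant at its lowest located minimum, in free energy (harmonic, 1 M) at ωB97M-V/def2-TZVP//B3LYP-D3(BJ)/def2-SVP in the gas phase. The low-mode free energy has a barrier that comes to 39.3 kcal/mol above the reactant at its lowest located minimum, in free energy (low modes after Grimme, 1 M) at ωB97M-V/def2-TZVP//B3LYP-D3(BJ)/def2-SVP in the gas phase.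

Last comes where the step leads. The path ends with a -1.3 kcal/mol reaction energy between the minima at the two ends of the path, in electronic energy at ωB97M-V/def2-TZVP//B3LYP-D3(BJ)/def2-SVP in the gas phase. Its two ends also show a -1.2 kcal/mol reaction energy between the minima at the two ends of the path, in electronic energy at B3LYP-D3(BJ)/def2-SVP in the gas phase. The step as a whole has a 0.9 kcal/mol reaction energy between the reactant and the product, each at its lowest located minimum, in electronic energy at ωB97M-V/def2-TZVP//B3LYP-D3(BJ)/def2-SVP in the gas phase. The blind forecast of -6.0 kcal/mol for the reaction energy in electronic energy between the reactant and the product, each at its lowest located minimum at ωB97M-V/def2-TZVP//B3LYP-D3(BJ)/def2-SVP in the gas phase was 6.9 kcal/mol too low.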